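In the reaction as drawn, `C1CCN([C:10](=[CH2:2])/[CH:11]=[CH:9]\[CH:8]=[CH:1]/[CH3:4])C1>>C1CCN(/[C:10]([CH3:2])=[CH:11]/[CH:9]=[CH:8]\[CH:1]=[CH2:4])C1`, a pyrrolidine nitrogen sits on C10, next to the methylene carbon C2, and a methyl carbon C4 sits on C1 at the other end of the chain. What has to change across this drawing? H4-C2 forms and H4-C4 breaks. C4-C1, C8-C9 and C11-C10 each rise to a double bond, and C1-C8, C9-C11 and C10-C2 each drop to a single bond.

As drawn, from left to right, this step is a [1,7]-sigmatropic hydrogen shift.

How high should the climb be, judging from the structures alone? The forecaster reasoned that the hydrogen would be shared between two carbons at the saddle point and that no bond would be fully broken. It expected the nitrogen on C10 to push electron density toward the carbon taking the hydrogen. That push should also ease the charge separation as the bond at C4 loosens. The forecaster concluded that both points should keep the barrier down.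

And which side should lie lower? The forecaster judged that the nitrogen was poorly spent on a terminal methylene carbon. The product should place it on an internal trisubstituted double bond conjugated to the chain. It expected this placement and the open vinyl end to make the product the more stable side.

What does the calculation say? A figure needs its terms fixed: unless something else is named, an energy here is an electronic energy at ωB97M-V/def2-TZVP on geometries from B3LYP-D3(BJ)/def2-SVP in the gas phase, and a barrier is counted from the reactant at its lowest located minimum. The saddle point comes out with a 25.3 kcal/mol barrier in electronic energy above the reactant at its lowest located minimum at ωB97M-V/def2-TZVP//B3LYP-D3(BJ)/def2-SVP in the gas phase. The blind forecast of 24.0 kcal/mol for the barrier in electronic energy above the reactant at its lowest located minimum at ωB97M-V/def2-TZVP//B3LYP-D3(BJ)/def2-SVP in the gas phase was 1.3 kcal/mol too low, which counts as a hit.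

Does that figure stay put at other levels on the same geometries? On the geometries optimised at B3LYP-D3(BJ)/def2-SVP, the saddle point's and those of the minima on both sides, the barrier in electronic energy above the reactant at its lowest located minimum in the gas phase comes to 17.9 kcal/mol at B3LYP-D3(BJ)/def2-SVP, 22.6 kcal/mol at M06-2X/6-31G(d), 22.6 kcal/mol at ωB97X-D/6-311+G(d,p), 20.8 kcal/mol at ωB97X-D/def2-SVP and 25.3 kcal/mol at ωB97M-V/def2-TZVP. Each of these can be set against the level of the geometries. Set against B3LYP-D3(BJ)/def2-SVP, M06-2X/6-31G(d)//B3LYP-D3(BJ)/def2-SVP raises the barrier, counted from the reactant at its lowest located minimum, by 4.7 kcal/mol, both in electronic energy in the gas phase. Next, set against B3LYP-D3(BJ)/def2-SVP, ωB97X-D/6-311+G(d,p)//B3LYP-D3(BJ)/def2-SVP raises the barrier, counted from the reactant at its lowest located minimum, by 4.7 kcal/mol, both in electronic energy in the gas phase. In the remaining comparison, set against B3LYP-D3(BJ)/def2-SVP, ωB97X-D/def2-SVP//B3LYP-D3(BJ)/def2-SVP raises the barrier, counted from the reactant at its lowest located minimum, by 2.9 kcal/mol, both in electronic energy in the gas phase.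

Where does the step lead? The path ends with a 0.6 kcal/mol reaction energy in electronic energy between the minima at the two ends of the path at ωB97M-V/def2-TZVP//B3LYP-D3(BJ)/def2-SVP in the gas phase. The same minima show a -1.3 kcal/mol reaction energy in electronic energy between the minima at the two ends of the path at B3LYP-D3(BJ)/def2-SVP in the gas phase. The two sides yield a -3.4 kcal/mol reaction energy in electronic energy between the separate, relaxed molecules of the two sides at ωB97M-V/def2-TZVP//B3LYP-D3(BJ)/def2-SVP in the gas phase. The blind forecast of -3.0 kcal/mol for the reaction energy in electronic energy between the separate, relaxed molecules of the two sides at ωB97M-V/def2-TZVP//B3LYP-D3(BJ)/def2-SVP in the gas phase was 0.4 kcal/mol too high, which counts as a hit.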